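On seeing the structures, the forecaster thought of a migration of the ethynyl group joined to a ring closure. The reactant is `C#[C:9][C:7](C)(C)[C:2](O)=[O:5]` and the product is `C#[C:9][C@:2]1(O)[O:5][C:7]1(C)C`. Read off the drawings, the changes are these: C7-C9 breaks, C2-C9 forms, and C7-O5 forms, which closes a three-membered ring of C2, O5 and C7. In the reactant C2 carries a hydroxyl group and a doubly bonded O5; in the product C2 carries the hydroxyl group, the ethynyl group and the ring oxygen. The four reacting atoms C2, O5, C7 and C9 make up a ring of four atoms at the saddle point.

The forecaster reasoned that an alkynyl carbon could bridge two centres by way of its pi system. It reasoned that the two methyl groups on C7 would steady whatever positive character arose there. The forecaster argued that the hydroxyl group on C2 would make this carbon a reluctant acceptor for the migrating group. Its weightiest point concerned the two sides: the forecaster judged the product to be much the less stable, since a strong carbon-oxygen double bond would be exchanged for a small ring. The forecaster inferred that the transition state should look like the product. It therefore expected C7-C9 to be stretched close to rupture there, and it expected C7-O5 to be approaching its final length. The barrier was expected to be very high, because the forecaster thought that the lost double bond, the small ring and the reorganisation of three bonds would each add to the cost.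

The geometry of the saddle point comes next. The calculation gives lengths of 1.55 Å for C2-C9 and 2.37 Å for C7-O5 and 2.20 Å for C7-C9 at the transition state. How much bonding stands behind these distances is a matter of bond orders, and here the charges are IAO charges and the bond orders are of Wiberg's kind, in the IAO basis, at B3LYP-D3(BJ)/def2-SVP on the data set's geometries. At the saddle point the calculation finds C2-C9 with a bond order of 0.84 at the transition state, C7-C9 with a bond order of 0.16 and C7-O5 with a bond order of 0.18. The carbonyl bond appears as C2-O5 with a bond order of 1.31. On the share of its change that each bond has made: C2-C9 stands at 80% of its change in bond order, and C7-C9 stands at 85% of its change in bond order. For the ring-closing bond, C7-O5 stands at 15% of its change in bond order. On the migrating bond and the ring closure: C2-C9 is further along than C7-O5 at the transition state. On the breaking bond and the ring closure: C7-C9 is further along than C7-O5 at the transition state. Over the set, the three forming and breaking bonds have made 60% of their change in bond order on average at the transition state, and the calculation assigns a synchronicity of 0.62 at the transition state. The charges bear on the question of positive character at the quaternary carbon: the calculation gives a charge of 0.29 e on C7 at the transition state and a charge of -0.67 e on O5.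

The energies need their convention stated: what follows is electronic energy at B3LYP-D3/TZVP in the gas phase wherever nothing else is named, with each barrier counted from the reactant as the data set optimised it on its own. Bond orders and charges are ours, at B3LYP-D3(BJ)/def2-SVP on the geometries of the RGD1 data set; the energies are that set's own, at B3LYP-D3/TZVP; the set assigned the saddle point to this reaction with a trained classifier, and it reports no path followed from it at a DFT level. For the forward step the calculation gives an 85.6 kcal/mol barrier in electronic energy at B3LYP-D3/TZVP in the gas phase (above the reactant as the data set optimised it on its own). Between the two sides it gives a reaction energy in electronic energy at B3LYP-D3/TZVP in the gas phase (between the molecules of the two sides, each as the data set optimised it on its own) that comes to 37.1 kcal/mol. For the back reaction it gives a reverse barrier in electronic energy at B3LYP-D3/TZVP in the gas phase (above the product as the data set optimised it on its own) that comes to 48.5 kcal/mol.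

The verdicts can now be taken item by item. On the breaking bond: the blind forecast of 2.05 Å for C7-C9 at the transition state was 0.15 Å too short, which counts as a hit. On the ring-closing bond: the forecast of 1.90 Å for C7-O5 was 0.47 Å too short. On the position of the saddle point: the blind forecast that the transition state would be late does not hold: this is a central transition state. On the height of the barrier: the blind forecast of 58.0 kcal/mol for the barrier in electronic energy at B3LYP-D3/TZVP in the gas phase (above the reactant as the data set optimised it on its own) was 27.6 kcal/mol too low.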